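Which molecules stand on each side of the step `C[C:3]1=[C:7](C(F)(F)F)[C@H:2]2[C:8](=O)[O:6][C@@H:9]1[C:11](C(F)(F)F)=[CH:5]2>>O=[C:8]=[O:6].C[c:3]1[cH:9][c:11](C(F)(F)F)[cH:5][cH:2][c:7]1C(F)(F)F`, and which bonds between its labelled atoms are gone or new?

On the left, C2 and C9 each carry one hydrogen, C2 is bonded to the carbonyl carbon C8, and C9 is bonded to the ring oxygen O6; next to them, C3 carries the methyl group, C7 and C11 each carry a trifluoromethyl group, and C5 carries one hydrogen. As drawn, from left to right, this step is a retro-Diels-Alder loss of carbon dioxide from the bicyclic adduct of a 2-pyrone and an alkyne.

The reactant has C2 and C9 as its bridgeheads. Three bridges of two atoms each join them: C7 and C3, with a double bond between them; C5 and C11, with a double bond between them; and the lactone link of C8 and O6. Any two of these bridges make a six-membered ring with the bridgeheads.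

Two molecules stand on the right. One is carbon dioxide, made of C8, O6 and the carbonyl oxygen on C8. The other is a benzene carrying one methyl and two trifluoromethyl groups, its ring made of C3, C9, C11, C5, C2 and C7. In it the trifluoromethyl groups on C7 and C11 stand para to each other, and the methyl group on C3 stands ortho to C7.

Two bonds break: C2-C8 and C9-O6. No pair of atoms that stood apart on the left is bonded on the right. O6-C8 rises to a double bond. C2-C5, C2-C7, C9-C3 and C9-C11 gain double-bond character, and C7-C3 and C5-C11, drawn double on the left, are ring bonds of the benzene on the right.

The two levels differ in how the energy is computed, not in the structures: the geometries are those of B3LYP-D3(BJ)/def2-SVP; reaction energies are differences between the separate, relaxed molecules of the two sides; electronic energies in the gas phase are used throughout. For this step the calculation gives a reaction energy of -46.0 kcal/mol at B3LYP-D3(BJ)/def2-SVP and of -51.6 kcal/mol at B3LYP-D3(BJ)/def2-TZVP: the reaction energy shifts by -5.6 kcal/mol. Within the class, over 367 counted steps, the same change of level shifts the reaction energy by -5.2 kcal/mol in the median, by -6.1 kcal/mol to -4.8 kcal/mol in eight of ten; this step, one of those counted, lies inside that span. With a further step of this class in hand, take 5.2 kcal/mol off its reaction energy at B3LYP-D3(BJ)/def2-SVP to estimate the one at B3LYP-D3(BJ)/def2-TZVP; 0.9 kcal/mol is the margin (how far that span reaches from its median); such a margin covers the move from one level to the other and says nothing of the error left at the second. This step by the rule: -46.0 kcal/mol less 5.2 kcal/mol comes to -51.2 kcal/mol; at B3LYP-D3(BJ)/def2-TZVP the calculation gives -51.6 kcal/mol, 0.4 kcal/mol away, inside the margin. On the same geometries the more reliable ωB97M-V/def2-TZVP gives this step a reaction energy of -43.0 kcal/mol.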